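Which bonds have to be made and broken, by atom label, in `[CH3:8][OH:4].COC[C:6](C1CCC1)=[O:3]>>[CH2:8]=[O:4].COC[C@@H:6](C1CCC1)[OH:3]`?

As drawn, from left to right, this step is an uncatalysed transfer of two hydrogens from an alcohol to a carbonyl group.

Two bonds have to be made, H8-C6 and H4-O3, and two have to be broken, H8-C8 and O4-H4. Each hydrogen changes its partner: H8 passes from C8 to C6, and H4 passes from O4 to O3. Two further bonds change their order: C8-O4 rises to a double bond, and C6-O3 drops to a single bond.

The alcohol is methanol, `[CH3:8][OH:4]`. Its carbon, C8, bears O4, H8 and two unnamed hydrogens, and its oxygen, O4, bears H4 as its one hydrogen. The carbonyl compound is the ketone `COC[C:6](C1CCC1)=[O:3]`. Its carbonyl carbon, C6, is double-bonded to O3 and carries two carbon substituents. One is a cyclobutyl group, a four-membered carbon ring joined to C6 through one ring carbon. The other is a methylene group that bears a methoxy group. In the ketone, C6 and O3 bear no hydrogen. The four ring carbons, the methylene group and the methoxy group stand outside the list of bonds that change.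

Two molecules result. One is formaldehyde, `[CH2:8]=[O:4]`, in which C8 is double-bonded to O4 and carries its two unnamed hydrogens. The other is the secondary alcohol `COC[C@H:6]([OH:3])C1CCC1`, in which C6 now bears the former H8, O3 now bears the former H4, and C6 is a new stereocentre, drawn in one configuration.

Counted from the separated molecules; in this class two molecules meet at the saddle point; all at B3LYP-D3(BJ)/def2-SVP, geometries and harmonic frequencies too, as ideal gases at 298.15 K and 1 atm each. Added here are the changes in zero-point energy and thermal enthalpy and the entropy term, which is minus the temperature times the change in entropy. A correction of +10.2 kcal/mol leads from 20.6 kcal/mol in electronic energy to 30.8 kcal/mol in free energy. The entropy term alone comes to +13.6 kcal/mol: at the saddle point two molecules move as one unit, and free motion has turned into vibration. Four in five of 91 counted reactions of the class show a correction from +8.9 kcal/mol to +10.4 kcal/mol, median +9.7 kcal/mol; here it lies inside that range. Adding 9.7 kcal/mol to the electronic barrier of each of these reactions gave the one in free energy to within 0.8 kcal/mol in at least four cases in five: the margin to keep. Here: 20.6 kcal/mol plus 9.7 kcal/mol makes 30.3 kcal/mol, against 30.8 kcal/mol computed: 0.5 kcal/mol apart, inside the margin. With the geometries unchanged, a better level, ωB97M-V/def2-TZVP, gives this step an electronic barrier of 29.9 kcal/mol.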